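Note to self, one step, forecast against calculation. The forecaster saw the structures, the bonds that change, the level, the medium and what was asked, and it saw no number from the calculation. The step as drawn is `[CH2:8]=[S+:6][O-:2].C[C:5](C)=[CH:7]C(F)(F)F>>C[C:5]1(C)[CH2:8][S:6][O:2][C@H:7]1C(F)(F)F`. As drawn, from left to right, this step is a 1,3-dipolar cycloaddition of a sulfine (a thiocarbonyl oxide) to an alkene. Partner A is `[CH2:8]=[S+:6][O-:2]`, which bears O2, S6 and C8, and partner B is `C[C:5](C)=[CH:7]C(F)(F)F`, which bears C5 and C7.

Reading the drawing: partner A has C8 double-bonded to S6, and S6 carries O2. Partner B has C5 and C7 joined by a double bond, with two methyl groups on C5 and the trifluoromethyl group on C7. C8-C5 and O2-C7 form, while C8-S6 and C5-C7 each drop to a single bond. The product holds a ring of five atoms: C5, C8, S6, O2 and C7.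

The forecaster reasoned that the trifluoromethyl group on C7 would leave the alkene electron-poor. It reasoned that the filled orbital of the dipole should then face the empty orbital of the alkene. It reasoned that the carbon end of the sulfine would attack C5 because C7 could best carry developing negative charge through that group. The forecaster expected C8-C5 to lead and O2-C7 to stay longer at the saddle point. The two methyl groups on C5 were expected to hinder the approach of C8 and to stretch that forming bond somewhat. The forecaster judged the sulfine a weak dipole and expected those methyl groups to raise the barrier. The forecaster expected both forming bonds to stay clear of their final lengths at the saddle point. It also expected a moderately exothermic reaction. The forecaster concluded that the transition state would be central.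

Now the calculation, starting at the saddle point. The optimised structure has a C8-C5 distance of 2.20 Å at the transition state. The forecast of 2.20 Å for C8-C5 is exactly the calculated value and counts as a hit. Then comes an O2-C7 distance of 2.18 Å. The forecast of 2.35 Å for O2-C7 is 0.17 Å longer than the calculated value. For scale, the calculation has a C8-C5 distance of 1.55 Å at the product end of the path and an O2-C7 distance of 1.41 Å.

How far have the bonds come? By bond order is meant the Wiberg bond order in the IAO basis, by charge the IAO charge, at B3LYP-D3(BJ)/def2-SVP. The saddle point has C8-C5 with a bond order of 0.38 at the transition state and O2-C7 with a bond order of 0.31. Of the other three bonds, it has C8-S6 with a bond order of 1.36, C5-C7 with a bond order of 1.46 and S6-O2 with a bond order of 1.17. C8-C5 stands at 39% of its change in bond order, and O2-C7 stands at 31% of its change in bond order. The two forming bonds have made 35% of their change in bond order on average, with a synchronicity of 0.89 at the transition state. In the calculation, along the path the bonds change in one stage. The blind forecast that the transition state would be central does not hold: the saddle point is early.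

On electrons, partner B has given up 0.06 e of charge at the transition state, and partner A has taken up 0.06 e of charge at the transition state. For the frontier orbitals, the gap from the HOMO of partner B to the LUMO of partner A at B3LYP-D3(BJ)/def2-SVP, 5.2 eV, is smaller than the gap from the HOMO of partner A to the LUMO of partner B at B3LYP-D3(BJ)/def2-SVP, 6.7 eV. The forecast that the filled orbital of the dipole would face the empty orbital of the alkene does not hold at this level: the charge and the gaps both point to the alkene as the main donor.

Now the energy. Unless something else is named, an energy here is an electronic energy at ωB97M-V/def2-TZVP on geometries from B3LYP-D3(BJ)/def2-SVP in the gas phase, and a barrier is counted from the separated molecules. Across the whole step the calculation has a reaction energy of -33.4 kcal/mol in electronic energy between the separate, relaxed molecules of the two sides at ωB97M-V/def2-TZVP//B3LYP-D3(BJ)/def2-SVP in the gas phase. Shaping the partners has its price: the electronic distortion energy of partner A at B3LYP-D3(BJ)/def2-SVP in the gas phase, 14.5 kcal/mol, is larger than that of partner B, 11.6 kcal/mol. The 14.5 kcal/mol of electronic energy to distort partner A, the 11.6 kcal/mol of electronic energy to distort partner B and the electronic interaction energy of -13.8 kcal/mol between them add up to the barrier of 12.3 kcal/mol in electronic energy above the separated molecules at B3LYP-D3(BJ)/def2-SVP in the gas phase. For the climb itself, the barrier in electronic energy above the separated molecules in the gas phase, always with the saddle point and the minima on both sides as optimised at B3LYP-D3(BJ)/def2-SVP, comes to 12.3 kcal/mol at B3LYP-D3(BJ)/def2-SVP, 21.8 kcal/mol at B3LYP/6-31G(d), 24.1 kcal/mol at M06-2X/def2-TZVP, 27.8 kcal/mol at ωB97X-D/def2-TZVP and 24.6 kcal/mol at ωB97M-V/def2-TZVP. The blind forecast of 20.0 kcal/mol for the barrier in electronic energy above the separated molecules at ωB97M-V/def2-TZVP//B3LYP-D3(BJ)/def2-SVP in the gas phase lies 4.6 kcal/mol under the calculated value.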